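Student: Which bonds change when these two molecules react, and where on the way lies the top of the climb?

Tutor: Start with the drawing, `CC[C:4]#[N+:2][CH2-:5].CS[C:8](C)=[CH2:7]>>CC[C:4]1=[N:2][CH2:5][CH2:7][C@@:8]1(C)SC`. In the first molecule, C4 carries an ethyl group and is triple-bonded to N2, which holds the formal positive charge. N2 is joined to C5, a methylene end with the formal negative charge. In the second molecule, C8 carries a methyl group and a methylthio group and is double-bonded to C7, a bare methylene end. Neither C4 nor C8 carries a hydrogen; C5 and C7 each carry two.

Now compare the two sides of the arrow. Two new bonds form, C4-C8 and C5-C7, C4-N2 drops to a double bond, and C8-C7 drops to a single bond. The product holds a five-membered ring. C4 and C8 become neighbours in that ring, with the ethyl group on C4 and the methyl and methylthio groups on C8. C5 and C7, the two methylene carbons, become neighbours too.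

As drawn, from left to right, this step is a 1,3-dipolar cycloaddition of a nitrile ylide to an alkene.

Three things lie beyond the drawing: where the transition state lies on the path, how high it stands, and how far the bond changes have come there. Here the level is B3LYP-D3(BJ)/def2-SVP in the gas phase, energies are told in electronic energy and a barrier is measured from the complex of the two partners, save where something else is named. Charges are IAO charges and bond orders are Wiberg bond orders in the IAO basis.

Where does the transition state lie? 38% of the stretch of the path in which the bonds change lies before the transition state. Now look at the atoms of the two new bonds, C4-C8 and C5-C7: the point at 38% of the stretch of the path in which the bonds change has an electronic energy at B3LYP-D3(BJ)/def2-SVP in the gas phase of 10.5 kcal/mol above the complex of the two partners, with 2.43 Å for C4-C8 (bond order 0.21), 2.49 Å for C5-C7 (0.24).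

How high does the transition state stand? The climb comes out as a 10.5 kcal/mol barrier at B3LYP-D3(BJ)/def2-SVP in the gas phase, in electronic energy, above the complex of the two partners. Beside it stands an 11.6 kcal/mol barrier at ωB97M-V/def2-TZVP//B3LYP-D3(BJ)/def2-SVP in the gas phase, in electronic energy, above the complex of the two partners.

How far have the bond changes come at the transition state? Judged by how far the bond changes have come at the transition state, 23% on average (under 40% early, over 60% late), the transition state is early; the per cent of the stretch says where it lies on the way, which is another measure. Along the path the bonds change in one stage.

The ring atoms to watch are C4, C8, C5 and C7. Stay with C4-C8 and C5-C7: the point at 98% of the stretch of the path in which the bonds change has an electronic energy at B3LYP-D3(BJ)/def2-SVP in the gas phase of 46.0 kcal/mol below the complex of the two partners, with 1.75 Å for C4-C8 (bond order 0.87), 1.59 Å for C5-C7 (0.97).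

From the point at 98% of that stretch the energy has 16.7 kcal/mol yet to fall to the minimum at the product end of the path. For the whole step, the calculation gives a -62.7 kcal/mol reaction energy at B3LYP-D3(BJ)/def2-SVP in the gas phase, in electronic energy, between the minima at the two ends of the path. For steps of this kind the more reliable ωB97M-V/def2-TZVP puts the reaction energy about 8 kcal/mol lower than B3LYP-D3(BJ)/def2-SVP does, which would make it about -71 kcal/mol for this step.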